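The bonds to be made and broken are read off the labelled reaction: `C[C:5]#[N+:9][C-:2](CC#N)[CH:3]=[CH2:8]>>C[C:5]1=[N:9][C:2](CC#N)=[CH:3][CH2:8]1`. The step drawn here, read from left to right, is a 1,5-electrocyclisation of a C-vinyl nitrile ylide.

One bond has to be made, C5-C8, and no bond has to be broken outright; everything else lies in changes of bond order. The reactant, `[CH2:8]=[CH:3][C-:2](CC#N)[N+:9]#[C:5]C`, is an open chain with five atoms in a row: C8, C3, C2, N9 and C5. C5 stands at one end of this row. It carries a methyl group and no hydrogen, and it is joined to N9 by a triple bond. N9 bears the formal positive charge and its neighbour C2 bears the formal negative charge, so the molecule as drawn is neutral overall, with two opposite charges on adjacent atoms. C2 has two further substituents and no hydrogen. One is a cyanomethyl group. The other is the vinyl group, whose inner carbon C3 has one hydrogen and whose outer carbon C8 is a terminal methylene with two hydrogens. C8 stands at the other end of the row, so joining C8 to C5 closes a ring.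

The bond changes can be read along the row. C5-C8 forms between the two ends. C5-N9 goes from a triple bond to a double bond. C3-C8 drops to a single bond. C2-C3 rises to a double bond. C2-N9 is drawn as a single bond on both sides of the arrow. No hydrogen changes its atom, and neither the methyl group nor the cyanomethyl group has a bond on the list of changes.

The product, `C[C:5]1=[N:9][C:2](CC#N)=[CH:3][CH2:8]1`, is a five-membered ring of one nitrogen and four carbons, and it carries no formal charges. New in it are the C5-C8 bond and the two ring double bonds, C5-N9 and C2-C3; C8 is now a ring methylene.

Both barriers count from the reactant at its lowest located minimum, at B3LYP-D3(BJ)/def2-SVP, with geometries and harmonic frequencies of that level, as an ideal gas at 298.15 K and 1 atm; in this class one molecule passes through the saddle point. From electronic to Gibbs free energy a barrier adds three changes: zero-point energy, thermal enthalpy, and entropy times minus the temperature. The barrier goes from 13.1 kcal/mol in electronic energy to 13.3 kcal/mol in free energy: by +0.2 kcal/mol. The entropy term alone comes to +1.4 kcal/mol: a single molecule keeps its translation and nearly all its rotation on the way to the saddle point. 66 reactions of the class are counted: their median correction is +0.7 kcal/mol, and four of five run from -0.2 kcal/mol to +1.0 kcal/mol; here it lies inside that range. Among these reactions a correction of +0.7 kcal/mol brought the electronic barrier to the one in free energy, within a margin of 0.9 kcal/mol, in at least four cases in five. This reaction's own sum, 13.8 kcal/mol, misses the computed 13.3 kcal/mol by 0.5 kcal/mol: inside the margin.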